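In `Clc1ccc([C:3]#[N+:6][S-:1])cc1.C[Se][CH:4]=[CH2:9]>>C[Se][C@@H:4]1[C:3](c2ccc(Cl)cc2)=[N:6][S:1][CH2:9]1`, a para-chlorophenyl ring sits on C3, a methylselanyl group sits on C4, C9 is a methylene end, and S1 is bonded to N6 alone. The step drawn here, read from left to right, is a 1,3-dipolar cycloaddition of a nitrile sulfide to an alkene. The nitrile sulfide is a three-atom chain of C3, N6 and S1, with a triple bond from C3 to N6, a formal positive charge on N6 and a formal negative charge on S1. The other partner is an alkene whose double bond is C4-C9, with one hydrogen on C4 and two on C9. Two bonds form between the molecules: C3-C4 joins the carbon end of the chain to the selenium-bearing alkene carbon, and S1-C9 joins the sulfur end to the methylene end. C4-C9 drops to a single bond. C3-N6 is drawn as a double bond in the product, and neither S1 nor N6 bears a formal charge there. The product is a five-membered ring of S1, N6, C3, C4 and C9, and C4 is a stereocentre, drawn as one configuration. Every structure stays as optimised in the gas phase; a solvent model changes the energy alone; every barrier is taken from the separated molecules; barriers are told in electronic energy, at B3LYP-D3(BJ)/def2-SVP. In the gas phase this step's barrier is 4.3 kcal/mol; in a conductor-like polarizable continuum model of acetonitrile it is 8.2 kcal/mol; that makes a shift of +3.9 kcal/mol. Looking at all 570 counted steps of this class, the median of the shifts is +2.6 kcal/mol, and +1.7 kcal/mol to +4.4 kcal/mol is the span of eight in ten; this step, itself counted, lies within that span. As for a further step of this class, to get the barrier in the conductor-like model of acetonitrile, add 2.6 kcal/mol to the one in the gas phase, the margin being 1.8 kcal/mol, the farthest that the span runs from its median; the margin is as wide as the shift scatters in the class and says nothing of a model's accuracy; with 1.8 kcal/mol of margin on 2.6 kcal/mol, eight cases of ten share the sign of the shift, while its size runs from +1.7 kcal/mol to +4.4 kcal/mol. On the present step 4.3 kcal/mol plus 2.6 kcal/mol comes out at 6.9 kcal/mol; computed in the conductor-like model of acetonitrile, the barrier is 8.2 kcal/mol, a distance of 1.3 kcal/mol, inside the margin; without the 2.6 kcal/mol of the rule the gap is 3.9 kcal/mol.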